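Student: If I take this one saddle point to other levels of theory, what barrier does each level give?

Tutor: Start from the reaction as drawn, `FC(F)(F)c1ccc([N:7]=[N+:2]=[N-:8])cc1.c1cc([C:4]#[CH:5])ccn1>>FC(F)(F)c1ccc(-[n:7]2[n:2][n:8][cH:5][c:4]2-c2ccncc2)cc1`, and from the bonds that have to be made: N7-C4 forms and N8-C5 forms, and the drawing marks no bond as breaking. On the azide side, N7 carries the aryl ring with the trifluoromethyl group, and N8 is the terminal nitrogen. On the alkyne side, C4 carries the pyridine ring and C5 carries the hydrogen. The product has a new five-membered ring of three nitrogens and two carbons.

As drawn, from left to right, this step is a 1,3-dipolar cycloaddition of an azide to an alkyne.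

The saddle point and the minima on both sides were optimised at B3LYP-D3(BJ)/def2-SVP, in gas phase, and every other level is a single point on those geometries. That gives us clear questions to work through. How high is the barrier at the geometry's own level? What does each further level give for the barrier and for the reaction energy? And how far does each barrier stand from the one at the geometry's own level?

Let us begin at home. For what comes now, energies are given in electronic energy at B3LYP-D3(BJ)/def2-SVP in the gas phase, unless something else is named, and a barrier is counted from the separated molecules. The calculation gives a barrier of 11.8 kcal/mol at B3LYP-D3(BJ)/def2-SVP in the gas phase, in electronic energy, above the separated molecules. For the whole step it has a reaction energy of -69.0 kcal/mol at B3LYP-D3(BJ)/def2-SVP in the gas phase, in electronic energy, between the separate, relaxed molecules of the two sides.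

Now take the levels one at a time, and ask each of them the same three things. The next level keeps the functional of the geometry's level and changes the basis set. This single point yields a barrier of 9.8 kcal/mol at B3LYP-D3(BJ)/6-31G(d)//B3LYP-D3(BJ)/def2-SVP in the gas phase, in electronic energy, above the separated molecules. Its figure for the whole step is a reaction energy of -71.4 kcal/mol at B3LYP-D3(BJ)/6-31G(d)//B3LYP-D3(BJ)/def2-SVP in the gas phase, in electronic energy, between the separate, relaxed molecules of the two sides. In electronic energy in the gas phase, the change from B3LYP-D3(BJ)/def2-SVP to B3LYP-D3(BJ)/6-31G(d)//B3LYP-D3(BJ)/def2-SVP lowers the barrier, counted from the separated molecules, by 2.0 kcal/mol.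

Stay with that basis set and turn to the next level. Here we find a barrier of 19.0 kcal/mol at B3LYP/6-31G(d)//B3LYP-D3(BJ)/def2-SVP in the gas phase, in electronic energy, above the separated molecules. The step as a whole comes to a reaction energy of -62.7 kcal/mol at B3LYP/6-31G(d)//B3LYP-D3(BJ)/def2-SVP in the gas phase, in electronic energy, between the separate, relaxed molecules of the two sides. In electronic energy in the gas phase, the change from B3LYP-D3(BJ)/def2-SVP to B3LYP/6-31G(d)//B3LYP-D3(BJ)/def2-SVP raises the barrier, counted from the separated molecules, by 7.2 kcal/mol.

A different functional enters next, on that same basis set. The saddle point now stands at a barrier of 16.6 kcal/mol at M06-2X/6-31G(d)//B3LYP-D3(BJ)/def2-SVP in the gas phase, in electronic energy, above the separated molecules. For the whole step this single point has a reaction energy of -74.3 kcal/mol at M06-2X/6-31G(d)//B3LYP-D3(BJ)/def2-SVP in the gas phase, in electronic energy, between the separate, relaxed molecules of the two sides. In electronic energy in the gas phase, the change from B3LYP-D3(BJ)/def2-SVP to M06-2X/6-31G(d)//B3LYP-D3(BJ)/def2-SVP raises the barrier, counted from the separated molecules, by 4.8 kcal/mol.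

One level remains. It keeps that functional and changes the basis set. The single point there yields a barrier of 18.1 kcal/mol at M06-2X/6-311+G(d,p)//B3LYP-D3(BJ)/def2-SVP in the gas phase, in electronic energy, above the separated molecules. Its figure for the whole step is a reaction energy of -68.9 kcal/mol at M06-2X/6-311+G(d,p)//B3LYP-D3(BJ)/def2-SVP in the gas phase, in electronic energy, between the separate, relaxed molecules of the two sides. In electronic energy in the gas phase, the change from B3LYP-D3(BJ)/def2-SVP to M06-2X/6-311+G(d,p)//B3LYP-D3(BJ)/def2-SVP raises the barrier, counted from the separated molecules, by 6.3 kcal/mol.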